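`O=[C:6]=[CH:1]F.Clc1ccccc1[CH:8]=[O:7]>>O=[C:6]1[C@@H:1](F)[C@H:8](c2ccccc2Cl)[O:7]1`

`O=[C:6]=[CH:1]Cl.Clc1ccccc1[CH:8]=[O:7]>>O=[C:6]1[C@H:1](Cl)[C@@H:8](c2ccccc2Cl)[O:7]1`

Each of the two reactions drawn here, read from left to right, is a [2+2] cycloaddition of a ketene with a carbonyl compound to a beta-lactone.

In both reactions the aldehyde partner is the same: a benzaldehyde whose formyl carbon is C8, whose carbonyl oxygen is O7, and whose ring carries a chlorine on the carbon next to the one bearing C8. That ring chlorine stays on the aryl group, away from the reacting atoms. The ketene partner has the same skeleton in both: C6 is the central carbon, doubly bonded to an oxygen and to C1, and C1 carries one hydrogen and one halogen. In the fluoro member and the chloro member alike, C1 forms a new bond to C8 and O7 forms a new bond to C6. C1-C6 drops to a single bond, and C8-O7 drops to a single bond. No atom leaves, and the oxygen on C6 stays doubly bonded as the carbonyl oxygen of the product. The one group that is changed is the halogen of the ketene: fluorine in the fluoro member, chlorine in the chloro member. It sits directly on C1, an atom that gains a bond. Each product is a beta-lactone with a four-membered ring. Its ring atoms are C1, C6, O7 and C8; C1 bears the hydrogen and the halogen, and C8 bears a hydrogen and the chlorinated aryl group.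

The two barriers have one kind of zero: the separated molecules; the level B3LYP-D3(BJ)/def2-SVP and the gas phase hold for every barrier here; at 1.0 kcal/mol or less a gap counts as too close to call; the geometries come from B3LYP-D3(BJ)/def2-SVP for both kinds of energy, the harmonic frequencies from the same level; a free energy here means 298.15 K and an ideal gas at 1 atm for every molecule; at the saddle point the two molecules move as one: of two molecules' translation and rotation only one molecule's is left, and the free energy counts that loss where the electronic energy does not. In electronic energy the calculation gives 4.6 kcal/mol for the fluoro member and 8.5 kcal/mol for the chloro member: the fluoro member has the lower one, by 3.9 kcal/mol. For the fluoro member the barrier in free energy is 18.0 kcal/mol, for the chloro member it is 22.2 kcal/mol: the two lie 4.2 kcal/mol apart, and the fluoro member has the lower barrier. The change from electronic energy to free energy moves the fluoro member's barrier by +13.4 kcal/mol and the chloro member's by +13.7 kcal/mol; the chloro member's barrier less the fluoro member's makes a gap of +3.9 kcal/mol before the change and of +4.2 kcal/mol after, a move of 0.3 kcal/mol. With 461 pairs of 357 reactions of this class counted, the same change of the kind of energy moves a barrier by 14.1 kcal/mol in the median and a pair's gap by 0.3 kcal/mol, sizes without sign; eight of ten gaps move by 0.8 kcal/mol or less; the order that is called in electronic energy, in 338 pairs, stands in free energy in 325, is turned round in none and is too close to call in 13; this pair is among those counted. When a further pair of the class is taken up, carry the gap over from electronic energy to free energy unchanged and allow 0.8 kcal/mol, which covers eight cases of ten; a single barrier is another matter: its median move, 14.1 kcal/mol, is at least twice the gap's, 0.3 kcal/mol; the 0.8 kcal/mol comes from the spread of the gaps' moves and holds nothing of the error of the harmonic treatment. For this pair the gap's move is 0.3 kcal/mol: within the 0.8 kcal/mol of eight in ten; the pair's order holds: the fluoro member has the lower barrier in electronic energy and in free energy.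

How often such an estimate holds was counted on some computed cases of the class; for further cases it may hold less often.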